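`C1CC1[C:3]#[N+:1][O-:4].C[C:7]#[CH:8]`

Every member starts from the same dipole. In the nitrile oxide `[O-:4][N+:1]#[C:3]C1CC1` a cyclopropyl group sits on C3, and C3 is bound to N1, which carries O4. The partner is a terminal alkyne with a hydrogen on C8 and the varied group on C7. For the methyl member the reaction is drawn as `C1CC1[C:3]#[N+:1][O-:4].C[C:7]#[CH:8]>>C[c:7]1[o:4][n:1][c:3](C2CC2)[cH:8]1`. Two bonds form, C3-C8 and O4-C7, and at the transition state the reacting atoms C3, N1, O4, C7 and C8 form a ring of five atoms. The product is an isoxazole that keeps the cyclopropyl group on C3 and the varied group on C7.

What differs from member to member? Only the group on C7, the atom that takes up the oxygen. In `[CH:8]#[C:7]C` C7 carries a methyl group, in `[CH:8]#[C:7]B(OC)OC` a dimethoxyboryl group, in `[CH:8]#[C:7]OC` a methoxy group and in `[CH:8]#[C:7]COC` a methoxymethyl group. The atom bound to C7 sorts them into three kinds: boron in the dimethoxyboryl member, oxygen in the methoxy member, and carbon in the methyl and methoxymethyl members. In the methoxymethyl member the ether oxygen stands one carbon away from C7.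

How would these groups sort the barriers? The forecaster reasoned that the empty orbital on boron would pull down the alkyne's lowest unoccupied orbital and would give the dimethoxyboryl member the lowest barrier. It reasoned that the methoxy group would push electrons into the triple bond and leave C8 rich and C7 poor in electrons, and that this member should come second. The forecaster judged that the two remaining groups would have no conjugation with the triple bond and should stand above the other two. It expected the methoxymethyl group to pull a little through the intervening carbon, and it expected plain methyl to have the highest barrier of the four.

Now the heights of the barriers. Unless something else is named, barriers are counted from the separated molecules and given in electronic energy, in the gas phase, at ωB97M-V/def2-TZVP//B3LYP-D3(BJ)/def2-SVP. The blind forecast that the barriers would rise in the order the dimethoxyboryl member, the methoxy member, the methoxymethyl member and the methyl member holds as far as the calculation tells them apart: in rising order of the barrier in electronic energy above the separated molecules at ωB97M-V/def2-TZVP//B3LYP-D3(BJ)/def2-SVP in the gas phase: the dimethoxyboryl member, 10.5 kcal/mol; the methoxymethyl member, 12.1 kcal/mol, and the methoxy member, 12.4 kcal/mol, about the same; the methyl member, 14.0 kcal/mol. The whole set covers a range of 3.5 kcal/mol between the lowest and the highest value of the barrier in electronic energy above the separated molecules at ωB97M-V/def2-TZVP//B3LYP-D3(BJ)/def2-SVP in the gas phase in the series.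

Next, what each reaction yields overall. In rising order of the reaction energy in electronic energy between the separate, relaxed molecules of the two sides at ωB97M-V/def2-TZVP//B3LYP-D3(BJ)/def2-SVP in the gas phase: the methoxy member, -95.0 kcal/mol; the methoxymethyl member, -86.1 kcal/mol, and the methyl member, -85.4 kcal/mol, about the same; the dimethoxyboryl member, -80.8 kcal/mol.

The remaining questions concern the transition state, and they need a convention. Bond orders are Wiberg bond orders in the IAO basis and charges are IAO charges, at B3LYP-D3(BJ)/def2-SVP. How far have the two new bonds come at the top of the climb? The transition state is early in all four members. Take the members with boron and with oxygen on C7. C3-C8 has made 23% of its change in bond order at the transition state of the dimethoxyboryl member, and O4-C7 has made 13% of its change in bond order. C3-C8 has made 21% of its change in bond order at the transition state of the methoxy member, and O4-C7 has made 12% of its change in bond order. The methyl group gives a case with carbon on C7. C3-C8 has made 21% of its change in bond order at the transition state of the methyl member, and O4-C7 has made 15% of its change in bond order.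

What of the distance across the new carbon-carbon bond? In rising order of the length of C3-C8 at the transition state: the dimethoxyboryl member, 2.14 Å; the methoxy member, 2.19 Å, and the methoxymethyl member, 2.20 Å, and the methyl member, 2.20 Å, about the same.

Charges on the two alkyne carbons come last, beginning with the one that carries the hydrogen. In rising order of the charge on C8 at the transition state: the methoxy member, -0.34 e; the methyl member, -0.27 e, and the methoxymethyl member, -0.26 e, about the same; the dimethoxyboryl member, -0.22 e. Its neighbour in the former triple bond is the atom that carries the varied group. In rising order of the charge on C7 at the transition state: the dimethoxyboryl member, -0.11 e; the methoxymethyl member, -0.01 e; the methyl member, 0.02 e; the methoxy member, 0.19 e. Does the charge on C7 at the transition state go along with the barrier? Among the four members, in four of the five pairs that differ in both, the lower barrier in electronic energy above the separated molecules at ωB97M-V/def2-TZVP//B3LYP-D3(BJ)/def2-SVP in the gas phase goes with the more negative charge on C7 at the transition state, in the other one with the more positive.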